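Question: which bonds change in this step, between which atoms, and what barrier does it have in two kinds of calculation on one set of geometries?

In `[CH:4]#[N+:6][NH-:3].C[C:8](C1CC1)=[CH2:5]>>C[C@@:8]1(C2CC2)[NH:3][N:6]=[CH:4][CH2:5]1`, the reacting atoms carry these groups: C8 bears a methyl group and a cyclopropyl group, C5 is a methylene end with two hydrogens, C4 bears one hydrogen, and N3 bears one hydrogen.

The step drawn here, read from left to right, is a 1,3-dipolar cycloaddition of a nitrile imine to an alkene.

The nitrile imine `[CH:4]#[N+:6][NH-:3]` is a chain of three heavy atoms. Its terminal carbon C4 is triply bonded to N6, which has a positive formal charge. N6 is singly bonded to N3, which has a negative formal charge. The alkene `[CH2:5]=[C:8](C)C1CC1` has a terminal double bond, C5-C8. All of its substituents stand on C8, and the cyclopropyl group is attached there through one of its ring carbons. None of the bonds of that three-membered ring is among those that change.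

Each end of the chain meets one end of the alkene: the carbon end C4 meets the methylene end C5, and the nitrogen end N3 meets the substituted carbon C8. Two bonds form, C4-C5 and N3-C8. C4-N6 drops to a double bond, and C5-C8 drops to a single bond. At the saddle point the reacting atoms form a ring of five atoms.

The product `C[C@:8]1(C2CC2)[CH2:5][CH:4]=[N:6][NH:3]1` has a new five-membered ring with no formal charges. C8 is now a stereocentre bearing the methyl group, the cyclopropyl group, N3 and C5, and C5 is a ring methylene.

Electronic energies in the gas phase, barriers from the separated molecules; both levels on geometries from B3LYP-D3(BJ)/def2-SVP. +2.5 kcal/mol: by so much this step's barrier moves from B3LYP-D3(BJ)/def2-SVP, 4.9 kcal/mol, to B3LYP-D3(BJ)/def2-TZVP, 7.4 kcal/mol. That move has a median of +2.6 kcal/mol in its class (173 steps computed alike) and runs from +2.1 kcal/mol to +3.9 kcal/mol in eight of ten: this step lies inside that span. What to allow for on a next step of this class computed alike: 1.3 kcal/mol around the barrier at B3LYP-D3(BJ)/def2-SVP with the class's median added, as in eight of ten or more of these steps. For this step too the sum came within the allowance: 7.5 kcal/mol, 0.1 kcal/mol from its barrier at B3LYP-D3(BJ)/def2-TZVP; with nothing added the two barriers lie 2.5 kcal/mol apart; this step is one of the 173 steps counted.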